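`CCC[C@H:7]([CH3:9])[N+:6](C)(C)[O-:8]`

H9-C9 and C7-N6 must break and H9-O8 must form in `CCC[C@H:7]([CH3:9])[N+:6](C)(C)[O-:8]>>CCC[CH:7]=[CH2:9].C[N:6](C)[OH:8]`. As drawn, from left to right, this step is a Cope elimination. The reactant `CCC[C@H:7]([CH3:9])[N+:6](C)(C)[O-:8]` is a tertiary amine oxide: N6 carries a formal positive charge and bears two methyl groups, C7 and O8, while O8 carries a formal negative charge. C7 is a stereocentre whose four substituents are one hydrogen, a propyl chain, the methyl carbon C9 and N6. H9 is one of the three hydrogens on C9, and C9 and O8 are linked through C7 and N6. Two molecules result. In the terminal alkene `[CH2:9]=[CH:7]CCC`, C9-C7 rises to a double bond; C9 is now a methylene end, and C7 bears one hydrogen and the propyl chain. In the neutral hydroxylamine `C[N:6](C)[OH:8]`, O8 bears the former H9. Both barriers count from the reactant at its lowest located minimum, at B3LYP-D3(BJ)/def2-SVP, with geometries and harmonic frequencies of that level, as an ideal gas at 298.15 K and 1 atm; in this class one molecule passes through the saddle point. A Gibbs free energy of activation adds to the electronic barrier the changes in zero-point energy, thermal enthalpy and, times minus the temperature, entropy. This step's barrier: 17.9 kcal/mol in electronic energy, 13.6 kcal/mol in free energy; the correction is -4.3 kcal/mol. One molecule keeps its translation and nearly all its rotation: the entropy term alone comes to -0.1 kcal/mol. -4.5 kcal/mol is the median correction over 86 of the class's steps, and -5.5 kcal/mol to -3.5 kcal/mol holds four in five of them; the step told here lies inside that range. The rule to carry over: electronic barrier less 4.5 kcal/mol gives the barrier in free energy, within 1.0 kcal/mol for at least four in five counted steps. Tried on this step: 17.9 kcal/mol with 4.5 kcal/mol taken off comes to 13.4 kcal/mol; the calculation gives 13.6 kcal/mol: 0.2 kcal/mol off, inside the margin. On the same geometries the more reliable ωB97M-V/def2-TZVP gives this step an electronic barrier of 27.0 kcal/mol.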